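Question: which bonds change between the two sides of the step below, and how does this step stand within its class?

Read from the drawing `C[C:9]#[C:1]C.C1COC([S:4][OH:8])O1>>C/[CH:9]=[C:1](\C)[S@:4](C1OCCO1)=[O:8]`, each of the two alkyne carbons, C9 and C1, carries one methyl group, and the sulfur S4 is bonded to the hydroxyl oxygen O8 and to a ring carbon. The step drawn here, read from left to right, is a syn addition of a sulfenic acid to an alkyne over five centres, giving the vinyl sulfoxide.

The left side holds two molecules. One is the alkyne, a four-carbon chain with its triple bond between C9 and C1. The other is the sulfenic acid, in which H8 is bonded to O8. The ring of that acid is a dioxolane, with five members: two oxygens and three carbons. The ring carbon attached to sulfur lies between the two ring oxygens and carries one hydrogen.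

The right side holds one molecule, the vinyl sulfoxide. C1-S4 is a new bond, and C9-H8 is a new bond. O8-H8 is lost, as H8 passes from O8 to C9. C9-C1, drawn triple on the left, is drawn double on the right. C9 bears the former H8 and a methyl group, C1 bears S4 and a methyl group, and the two methyl groups are drawn cis across that double bond. In the product, sulfur has three partners: the ring carbon, C1 and a doubly bonded O8. It is drawn as a stereocentre of one defined configuration.

All energies are electronic energies in the gas phase; by reaction energy is meant the difference between the separate, relaxed molecules of the two sides; one set of geometries, optimised at B3LYP-D3(BJ)/def2-SVP, serves both levels. For this step the calculation gives a reaction energy of -23.1 kcal/mol at M06-2X/def2-TZVP and of -26.2 kcal/mol at ωB97M-V/def2-TZVP; that is a shift of -3.1 kcal/mol. Within the class, over 289 counted steps, the same change of level shifts the reaction energy by -2.9 kcal/mol in the median, by -3.4 kcal/mol to -2.6 kcal/mol in eight of ten; among those counted, this step lies inside that span. For a further step of this class, the reaction energy at ωB97M-V/def2-TZVP is estimated as the one at M06-2X/def2-TZVP less 2.9 kcal/mol; the margin is 0.5 kcal/mol (how far the span above reaches from its median); the margin tells how well the one level can stand in for the other in this class, not how accurate either is. Worked on this step, -23.1 kcal/mol less 2.9 kcal/mol makes -26.0 kcal/mol, against -26.2 kcal/mol at ωB97M-V/def2-TZVP, 0.2 kcal/mol away, inside the margin.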